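The reactant `O=[C:7]1[O:5][CH2:6][C@@H:2]1O` is a ring of four atoms as drawn: the carbonyl carbon C7, the ring oxygen O5, the methylene carbon C6 and the carbon C2. C7 carries an oxygen outside the ring, and C2 carries a hydroxyl group. C6 has only its two hydrogens.

Which bonds must go can be read from the products `O[CH:2]=[CH2:6]` and `O=[C:7]=[O:5]`. C2-C7 breaks and C6-O5 breaks. C2-C6 rises to a double bond, and O5-C7 rises to a double bond. No new bond is formed between atoms that were apart.

What would one expect of the course? The forecaster reasoned that a ring opening of this kind would avoid a strictly even breaking of its two bonds, yet it expected a single passage with no intermediate. It expected C6-O5 to give way ahead of C2-C7, because stretching that bond should place negative charge on the fragment with two oxygens. The hydroxyl group on C2 was thought, probably mistakenly, to support the positive charge that would build up on the carbon side: that charge would sit mainly on C6, and the hydroxyl group cannot conjugate with it through the saturated C2. Breaking C2-C7 as the opening move would, in the forecaster's view, leave an unfavourable anion on C7.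

For the height, the forecaster argued that two single bonds would be given up with only partial repayment at the top, and that the ring and the hydroxyl group should ease the cost. For the position, it expected a transition state about midway.

Two conventions are needed for what comes next. On the bonds, by bond order is meant the Wiberg bond order in the IAO basis. On the energies, energies are given in electronic energy at B3LYP-D3(BJ)/def2-SVP in the gas phase, unless something else is named, and a barrier is counted from the minimum at the reactant end of the path.

Where do the two breaking bonds stand on the way up? Look at the lengths on either side of the ring: 23% into the stretch of the path in which the bonds change, the electronic energy at B3LYP-D3(BJ)/def2-SVP in the gas phase stands at 28.2 kcal/mol above the minimum at the reactant end of the path; C2-C7 is 1.58 Å long (bond order 0.84), C6-O5 is 1.94 Å long (0.65).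

How high is the top? The climb ends in a 38.4 kcal/mol barrier in electronic energy above the minimum at the reactant end of the path at B3LYP-D3(BJ)/def2-SVP in the gas phase. On the same geometries the second method yields a 42.5 kcal/mol barrier in electronic energy above the minimum at the reactant end of the path at ωB97M-V/def2-TZVP//B3LYP-D3(BJ)/def2-SVP in the gas phase. As for the number put forward beforehand, the blind forecast of 38.0 kcal/mol for the barrier in electronic energy above the minimum at the reactant end of the path at B3LYP-D3(BJ)/def2-SVP in the gas phase was 0.4 kcal/mol too low, which counts as a hit.

Where on the path is that top? The blind forecast that the transition state would be central holds: judged by how far the bond changes have come, the transition state is central.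

Now the sequence of the two bonds. The forecast that C6-O5 would change before C2-C7 along the path holds: along the path C6-O5 changes before C2-C7.

What remains is the product end, where the two fragments are to be looked at as they part: 99% into the stretch of the path in which the bonds change, the electronic energy at B3LYP-D3(BJ)/def2-SVP in the gas phase stands at 3.1 kcal/mol above the minimum at the reactant end of the path; C2-C7 is 2.25 Å long (bond order 0.08), C6-O5 is 2.41 Å long (0.02).

Does anything interrupt the way between the two ends? The blind forecast that the path would run in one stage holds: the path has a single stage.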